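Let us start with what hangs where on the board. The alkene is `[CH2:5]=[C:1](C)C`: C1 bears two methyl groups and C5 is a bare methylene end. Its partner is the imine `[H]/[N:4]=[C:8](\[C:6]#N)CN`: C8 bears the cyano group, whose carbon is C6, and an aminomethyl group, and it is double-bonded to N4, which carries the hydrogen H4. So the hydrogen and the cyano group sit on neighbouring atoms, N4 and C8, and the alkene offers two ends, C1 and C5.

The step as drawn is `C[C:1](C)=[CH2:5].N#[C:6]/[C:8](CN)=[N:4]\[H]>>NC[C:8]#[N:4].C[C:1](C)([C:6]#N)[CH3:5]`.

Both groups cross over in the same step. C5-H4 forms and C1-C6 forms, while H4-N4 breaks and C6-C8 breaks. C1-C5 drops to a single bond, and C8-N4 goes from a double to a triple bond, so the imine leaves as a nitrile. On the other side C1 ends up with its two methyl groups, the cyano group and C5, which is now a third methyl group. Counting round C1, C5, H4, N4, C8 and C6, the reacting atoms form a ring of six atoms at the transition state.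

What would such a step cost? The forecaster reasoned that a carbon-carbon single bond and H4-N4 would both have to be cleaved across a neutral array. It expected a high barrier on that account. On the sequence, the forecaster expected the light atom to go first. H4 should leave N4 and reach C5 with the heavy framework still largely intact. The cyano unit should then detach, and C6-C8 should loosen before C1-C6 would have developed much. That sequence should place the transition state at a central point of overall progress. The forecaster pictured a single saddle separating two distinguishable stages of motion.

Now we walk along the path from the reactant end and take stock. Barriers are counted from the complex of the two partners; unless something else is named they are given in electronic energy, in the gas phase, at B3LYP-D3(BJ)/def2-SVP. By bond order is meant the Wiberg bond order in the IAO basis, by charge the IAO charge. We write four labels in a column on the board, C5-H4, C1-C6, H4-N4 and C6-C8, and fill in a length and a bond order beside each as we go. Two of the entries are bonds that form, and two are bonds that break.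

We mark a place on the path and look at that column; at 1% of the stretch of the path in which the bonds change the electronic energy at B3LYP-D3(BJ)/def2-SVP in the gas phase is 21.8 kcal/mol above the complex of the two partners, with C5-H4 at 1.86 Å (bond order 0.06), C1-C6 at 2.33 Å (0.10), H4-N4 at 1.03 Å (0.84), C6-C8 at 1.47 Å (1.01).

How high does the climb go? At its top the calculation finds a barrier of 46.0 kcal/mol in electronic energy above the complex of the two partners at B3LYP-D3(BJ)/def2-SVP in the gas phase. Beside it we write a barrier of 56.3 kcal/mol in electronic energy above the complex of the two partners at ωB97M-V/def2-TZVP//B3LYP-D3(BJ)/def2-SVP in the gas phase. On the height of the climb, the blind forecast of 40.0 kcal/mol for the barrier in electronic energy above the complex of the two partners at B3LYP-D3(BJ)/def2-SVP in the gas phase came out 6.0 kcal/mol too low.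

Where does that top sit among the bond changes? The transition state comes at 43% of the stretch of the path in which the bonds change. The blind forecast that the transition state would be central holds: judged by how far the bond changes have come, the transition state is central.

Then the question for the board: do the bonds change together or one after the other? We take the two carbon-carbon bonds at C6 as a pair, the one that forms and the one that breaks. C1-C6 reaches half of its change at 35% of the stretch of the path in which the bonds change, and C6-C8 reaches half of its change at 57% of that stretch. C1-C6 is further along than C6-C8 at the transition state. As for the sequence of this pair, the blind forecast that C6-C8 would change before C1-C6 along the path does not hold: along the path C6-C8 lags behind C1-C6.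

The pair at the hydrogen comes next on the board. For H4 we note that C5-H4 reaches half of its change at 44% of the stretch of the path in which the bonds change, and H4-N4 reaches half of its change at 44% of that stretch. C1-C6 is further along than C5-H4 at the transition state, and at the transition state, H4-N4 is less advanced than C1-C6. So the blind forecast that the hydrogen would go first does not hold: both bonds to H4 lag behind C1-C6. For the form of the path as a whole, the blind forecast that the path would run in two stages does not hold: the path has a single stage.

We walk on and fill in the same column once more; at 98% of the stretch of the path in which the bonds change the electronic energy at B3LYP-D3(BJ)/def2-SVP in the gas phase is 11.3 kcal/mol above the complex of the two partners, with C5-H4 at 1.09 Å (bond order 0.89), C1-C6 at 1.49 Å (1.00), H4-N4 at 1.82 Å (0.06), C6-C8 at 2.34 Å (0.08). At 98% of that stretch the path is not yet at its end: the energy there lies 31.4 kcal/mol above the minimum at the product end of the path. The whole step has a reaction energy in electronic energy between the minima at the two ends of the path at B3LYP-D3(BJ)/def2-SVP in the gas phase that comes to -20.1 kcal/mol.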